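`CC(=O)O/[CH:3]=[CH:7]/[CH:8]=[CH2:6].C=C[CH:5]=[O:9]`

As drawn, an acetoxy group sits on C3, a terminal carbon of the diene `CC(=O)O/[CH:3]=[CH:7]/[CH:8]=[CH2:6]`, and a vinyl group sits on C5, the carbonyl carbon of the aldehyde `C=C[CH:5]=[O:9]`. The diene is an open chain of four carbons, running C3, C7, C8, C6, with its two double bonds between C3 and C7 and between C8 and C6. The acetoxy group is joined to C3 through its ester oxygen. C7 and C8, the inner carbons, each carry one hydrogen, and C6, the other terminal carbon, is a methylene end with no substituent. In the aldehyde, C5 carries one hydrogen besides the vinyl group, and O9 is the carbonyl oxygen, bonded to C5 alone.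

In one step, C6-C5 forms and C3-O9 forms. In the same step, C8-C7 rises to a double bond, C6-C8 drops to a single bond, C7-C3 drops to a single bond, and C5-O9 drops to a single bond. At the transition state, on the endo approach, the reacting atoms form a ring of six atoms.

The product `C=C[C@H:5]1[CH2:6][CH:8]=[CH:7][C@@H:3](OC(C)=O)[O:9]1` contains every atom of the two starting molecules. Its ring holds six atoms, which run O9, C3, C7, C8, C6, C5 and back to O9. The acetoxy group stays on C3, which now bears two oxygens, the ester oxygen and O9. The vinyl group stays on C5, and both substituted carbons flank O9. C6 is a ring methylene between C5 and C8, and the one ring double bond lies between C7 and C8.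

This reaction's class has a card, which rests on 33 reactions of our own computing; each is, as drawn, a hetero-Diels-Alder reaction of a diene with a heterodienophile, and has a path that joins its two ends; all of them are computed here along the path that takes the endo approach, and pair butadiene or a 1-substituted open-chain diene with an aliphatic aldehyde. A barrier counts from the separated molecules; all energies are electronic, at ωB97M-V/def2-TZVP//B3LYP-D3(BJ)/def2-SVP in the gas phase. Eight of ten barriers of the card lie between 22.6 kcal/mol and 29.4 kcal/mol; the median is 26.2 kcal/mol. As an estimate for a member left out, the median of the others has a mean absolute error of 2.4 kcal/mol; for 55% of the members it lies within two kcal/mol. For this reaction the estimate, the median of the other members, is 26.4 kcal/mol. The calculation gives a barrier of 22.6 kcal/mol. Against the card's middle eight tenths this barrier lies at the span's lower edge. The estimate missed by 3.8 kcal/mol, too high; that is larger than the card's mean error of 2.4 kcal/mol. At the saddle point, for C6-C5 the card's middle eight tenths run from 1.99 Å to 2.15 Å, the card's estimate is 2.06 Å, the calculated length 2.05 Å; for C3-O9 the card's middle eight tenths run from 1.87 Å to 2.05 Å, the card's estimate is 1.97 Å, the calculated length 1.99 Å. By how far its bonds have changed, this is a central transition state.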